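Look at the bonds you have to make and break here, reading the atom labels: `ClC[C:4](CCl)=[O+:5][O-:6].CC[OH:7]>>CC[O:7][C:4](CCl)(CCl)[O:5][OH:6]`. The step drawn here, read from left to right, is an addition of the O-H bond of a single water or alcohol molecule across a carbonyl oxide, computed in the gas phase. Which bonds are new on the product side? You find two, C4-O7 and O6-H7. Which bond is gone? O7-H7: the hydrogen H7 passes from O7 to O6. C4-O5, drawn double on the left, drops to a single bond.

Now the molecules. On the left you have the carbonyl oxide `[O-:6][O+:5]=[C:4](CCl)CCl`, with C4, O5 and O6 in a chain. C4 carries two chloromethyl groups; O5 has a formal positive charge, and O6, at the end of the chain, has a formal negative charge. Beside it stands ethanol, `CC[OH:7]`, in which O7 carries an ethyl group and H7. What do you have on the right? A single molecule, `CC[O:7][C:4](CCl)(CCl)[O:5][OH:6]`, with neither formal charge. C4 has four single bonds, to O7, to O5 and to the two chloromethyl carbons. O7 is an ether oxygen between the ethyl group and C4. And what ends the chain? The former H7 on O6, which makes a hydroperoxide group.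

The two levels differ in how the energy is computed, not in the structures: the geometries are those of B3LYP-D3(BJ)/def2-SVP; each reaction energy is taken between the separate, relaxed molecules of the two sides; all energies are electronic energies in the gas phase. The reaction energy of this step is -51.7 kcal/mol at M06-2X/def2-TZVP, -50.0 kcal/mol at ωB97M-V/def2-TZVP: the reaction energy shifts by +1.7 kcal/mol. In this class, with 124 steps counted, the shift has a median of +1.6 kcal/mol, eight of ten from +0.6 kcal/mol to +2.2 kcal/mol; this step, one of those counted, lies inside that span. Given a further step of the class, add 1.6 kcal/mol to the value at M06-2X/def2-TZVP, and the result estimates that step's reaction energy at ωB97M-V/def2-TZVP, usually to within 1.0 kcal/mol, as far as that span reaches from the median; the margin is on the shift between the two levels alone, not on how accurate either level is; the margin, 1.0 kcal/mol, is more than half of the median's 1.6 kcal/mol: the rule tells which way the reaction energy shifts rather than by how much. This step by the rule: -51.7 kcal/mol plus 1.6 kcal/mol comes to -50.1 kcal/mol, against -50.0 kcal/mol at ωB97M-V/def2-TZVP; the difference, 0.1 kcal/mol, is inside the margin; without the median shift the two values lie 1.7 kcal/mol apart.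

How often such an estimate holds was counted on some computed cases of the class; for further cases it may hold less often.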